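`C/[N:6]=[N+:3](\C)[N-:9]C.c1csc([C:8]#[CH:1])c1`

N6-C1 and N9-C8 are the bonds to make, and this line gives the whole job as drawn: `C/[N:6]=[N+:3](\C)[N-:9]C.c1csc([C:8]#[CH:1])c1>>C[N:6]1[N:3](C)[N:9](C)[C:8](c2cccs2)=[CH:1]1`. As drawn, from left to right, this step is a 1,3-dipolar cycloaddition of an azimine to an alkyne.

On the left stand two molecules. The azimine is an open chain of three nitrogens, N6, N3 and N9, each carrying a methyl group. N6 is double-bonded to N3, N3 bears the formal plus charge, and N9 bears the formal minus charge. Its partner is an ethynylthiophene. The triple bond runs between C1, the end carbon with its hydrogen, and C8, which is attached to the thiophene ring at the ring carbon next to sulfur.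

On the right stands one molecule, with a ring of five atoms made up of N6, N3, N9, C8 and C1. N6 takes the hydrogen-bearing carbon C1, and N9 takes C8, the carbon with the thiophene ring. N3 gets no new bond. No bond is gone outright. N6-N3 drops to a single bond, and C1-C8 drops to a double bond. The product is drawn with no formal charges.

Both reaction energies are differences between the separate, relaxed molecules of the two sides, product side less reactant side; a single level serves throughout, B3LYP-D3(BJ)/def2-SVP in the gas phase, for geometries and harmonic frequencies too; throughout this class two molecules become one. The electronic reaction energy of this step, -55.2 kcal/mol, becomes -51.3 kcal/mol with zero-point energy: the correction amounts to +3.9 kcal/mol. Zero-point energy is what vibrations hold even at absolute zero; two molecules end as one, so free motion has turned into further vibrations, and the product side holds more zero-point energy. Taking every class together, over 22,029 computed steps in which two molecules become one, none larger than 28 non-hydrogen atoms, the median of the corrections is +4.5 kcal/mol and four in five fall between +3.4 kcal/mol and +5.6 kcal/mol; for a similar step of a class not counted here: add 4.5 kcal/mol to its electronic reaction energy; margin 1.1 kcal/mol. That count is mostly of cycloadditions, though, and a whole class of any kind can lie outside its margin. Counting this class alone, 413 steps give a median correction of +4.1 kcal/mol, four in five between +3.6 kcal/mol and +4.5 kcal/mol; this step lies inside that range. The class's rule gives a further step's reaction energy with zero-point energy as its electronic reaction energy plus 4.1 kcal/mol, give or take 0.5 kcal/mol (how far that range reaches from its median); the margins told here describe the correction's spread, not the reaction energy's accuracy. This step by the coarser rule: -50.7 kcal/mol, against -51.3 kcal/mol from the calculation, a gap of 0.6 kcal/mol, inside that rule's margin of 1.1 kcal/mol. With the class's median instead, -55.2 kcal/mol plus 4.1 kcal/mol makes -51.1 kcal/mol, 0.2 kcal/mol away from the computed -51.3 kcal/mol, inside the class's margin of 0.5 kcal/mol; on this step the class's rule is the closer of the two.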